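`[CoH:1]<-1(<-[CH2:3]=[CH:2]1C[C@H]1[C@@H](n2c(=O)[nH]c(=O)cc2)O[C@H](CO)C1)(<-[C-]#[O+])(<-[P:5](c1ccccc1)(c1ccccc1)c1ccccc1)<-[C-]#[O+]`

The organic partner is a five-membered ring holding one oxygen, with a hydroxymethyl group on one ring carbon beside that oxygen and a uracil group on the other. The ring carbon next to the uracil-bearing carbon carries an allyl side chain, and this chain is bound to cobalt through its terminal alkene, C2-C3.

`[CoH:1]<-1(<-[CH2:3]=[CH:2]1C[C@H]1[C@@H](n2c(=O)[nH]c(=O)cc2)O[C@H](CO)C1)(<-[C-]#[O+])(<-[P:5](c1ccccc1)(c1ccccc1)c1ccccc1)<-[C-]#[O+]>>[Co:1](<-[C-]#[O+])(<-[C-]#[O+])(<-[P:5](c1ccccc1)(c1ccccc1)c1ccccc1)[CH2:3][CH2:2]C[C@H]1[C@H](O[C@@H](C1)CO)n1c([nH]c(=O)cc1)=O`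

Arrows mark ligand atoms that lend electrons to the metal, and neighbouring carbons with arrows are held side-on as one unit. At the start Co1 holds triphenylphosphine and two carbon monoxide ligands. Besides these, Co1 holds H1 and the alkene. The alkene starts lined up with the bond from Co1 to H1. On Co1, P5 starts beside H1, and at the end it still stands beside H1. What happens here is a hydride shift from cobalt to the inner carbon of a bound alkene. C2-H1 forms, and Co1-H1 and Co1-C2 pass into an agostic contact. The end structure is a cobalt alkyl: C3 is bonded to Co1, C2 is bonded to the former H1 and C3, and the saturated chain runs on to the five-membered ring. The drawing leaves it out, but at the end H1 and C2 are still held by Co1, an agostic contact. Both geometries and energies were produced by OrbMol v2, which is a neural network potential; OrbMol v2 approximates ωB97M-V/def2-TZVPD, and a small network taught at this level on like steps corrected both geometries and energies. The complex was computed as a singlet throughout.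

The forecaster was given the structures, the type of step, the method and a remark on the start, and no number. The forecaster reasoned that the metal needed no reorganisation beyond a slight tilt of the alkene, and that H1 would pass to C2 through a compact ring of atoms while C3 stayed on Co1 as a full alkyl carbon. It judged the Co1-H1 bond weak and only mildly hydridic, the metal fairly electron-poor through its carbonyls, the alkene loosely held and the insertion easy. It expected the phosphine, a bulky donor, to strengthen back-donation into the alkene and raise the barrier a little, though it reasoned that crowding might favour the move away from the alkene. It treated the sugar-like ring and the uracil group as one bulky alkyl substituent on C2, which made that carbon a little harder to reach. For the end of the step, it reasoned that new carbon-hydrogen and cobalt-carbon sigma bonds replaced a weaker pi bond and the metal-hydrogen bond, that an agostic contact from the new methylene recovered part of the lost electron count, and that the step ran mildly downhill. It placed the saddle point early to central, with Co1-H1 stretched only modestly and C2-H1 still long.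

Gas-phase electronic energy is meant, counted from the first minimum. The computation gives a barrier of 2.3 kcal/mol and a return barrier of 6.7 kcal/mol. The barrier rests on one starting conformer. The guess for the barrier, 11.0 kcal/mol, proved 8.7 kcal/mol too high. The second minimum sits 4.4 kcal/mol below the first. The forecast of -4.0 kcal/mol for the end minus the start turned out 0.4 kcal/mol too high.

The forecast also named lengths for the moving hydrogen. C2-H1 is 1.62 Å in the transition state and 1.18 Å after the step. For C2-H1 at the transition state the forecast stood at 1.60 Å, 0.02 Å too short. Co1-H1 reads 1.49 Å in the transition state, against 1.47 Å before the step and 1.71 Å after the step. The forecast of 1.56 Å for Co1-H1 at the transition state proved 0.07 Å too long.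

The remaining geometry follows the metal and the alkene carbons. Co1-C2 runs from 2.23 Å before the step to 2.13 Å in the transition structure and to 2.21 Å after the step. Co1-C3 is 2.07 Å in the transition structure and 1.96 Å after the step. Before the step C2-C3 is 1.36 Å, at the transition state 1.40 Å, after the step 1.49 Å. Co1-P5 passes from 2.19 Å before the step to 2.22 Å at the saddle and to 2.26 Å after the step. The angle C3-Co1-H1 measures 88° at the saddle, and at the transition state the angle Co1-H1-C2 comes to 86°.

One barrier of the step, forward or back, is near the error of the method. Zero-point energy is left out of the electronic energies, while a hydrogen moves in this step. Forms with the ligands rearranged were not computed. No other reactive group of the molecule was tested. Just this one step of the cycle was calculated. Which carbon ends on cobalt was set by the drawing and not found by the calculation.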